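`O=[C:8]([N:6]=[N+:7]=[N-:1])[CH:5]1CCC1`

C5-N6 has to form, and C5-C8 and N6-N7 have to break. Take the drawn starting material, `[N-:1]=[N+:7]=[N:6][C:8](=O)[CH:5]1CCC1`: C5 is a carbon of a four-membered ring and carries the carbonyl carbon C8, and C8 carries the azide chain N6, N7, N1. C5 leaves C8 and ends up on N6, so the ring changes its partner from carbon to nitrogen. C8-N6 rises to a double bond, which gives `O=C=NC1CCC1`, and N7 and N1 leave as `N#N`. For me as a synthetic chemist, this is one reaction step with one saddle point to look at.

A barrier in a paper always belongs to some level of theory. So how high is the barrier for this step, and how far does the number differ from one level to the next? And what happens to the reaction energy across the same levels? The saddle point and the minima on both sides were optimised at B3LYP-D3(BJ)/def2-SVP, and every other level here is a single point on those geometries. The level is B3LYP-D3(BJ)/def2-SVP in the gas phase and the energies are given in electronic energy, unless something else is named; a barrier is counted from the reactant at its lowest located minimum.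

I want the shifts before the barriers themselves. The first level keeps the basis set of the geometry's own level. Going from B3LYP-D3(BJ)/def2-SVP to B3LYP/def2-SVP//B3LYP-D3(BJ)/def2-SVP, in electronic energy in the gas phase, moves the barrier, counted from the reactant at its lowest located minimum, by 0.2 kcal/mol, which counts as about the same. At the next level, both the functional and the basis set change. Going from B3LYP-D3(BJ)/def2-SVP to M06-2X/def2-TZVP//B3LYP-D3(BJ)/def2-SVP, in electronic energy in the gas phase, lowers the barrier, counted from the reactant at its lowest located minimum, by 4.2 kcal/mol. The remaining two levels share a functional and differ in basis set. Going from B3LYP-D3(BJ)/def2-SVP to ωB97X-D/6-311+G(d,p)//B3LYP-D3(BJ)/def2-SVP, in electronic energy in the gas phase, lowers the barrier, counted from the reactant at its lowest located minimum, by 3.7 kcal/mol. Then comes the other basis set with that functional. Going from B3LYP-D3(BJ)/def2-SVP to ωB97X-D/def2-TZVP//B3LYP-D3(BJ)/def2-SVP, in electronic energy in the gas phase, lowers the barrier, counted from the reactant at its lowest located minimum, by 2.6 kcal/mol.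

Now for the barriers themselves, in the same order of levels. The barrier in electronic energy above the reactant at its lowest located minimum in the gas phase, always with the saddle point and the minima on both sides as optimised at B3LYP-D3(BJ)/def2-SVP, comes to 34.4 kcal/mol at B3LYP-D3(BJ)/def2-SVP, 34.2 kcal/mol at B3LYP/def2-SVP, 30.2 kcal/mol at M06-2X/def2-TZVP, 30.6 kcal/mol at ωB97X-D/6-311+G(d,p) and 31.8 kcal/mol at ωB97X-D/def2-TZVP.

That leaves the two ends of the step, with the starting material on one side and the two products on the other. The calculation starts from a reaction energy of -44.9 kcal/mol in electronic energy between the separate, relaxed molecules of the two sides at B3LYP-D3(BJ)/def2-SVP in the gas phase. Next in the same order stands a reaction energy of -47.7 kcal/mol in electronic energy between the separate, relaxed molecules of the two sides at B3LYP/def2-SVP//B3LYP-D3(BJ)/def2-SVP in the gas phase. The third level gives a reaction energy of -53.7 kcal/mol in electronic energy between the separate, relaxed molecules of the two sides at M06-2X/def2-TZVP//B3LYP-D3(BJ)/def2-SVP in the gas phase. The fourth comes out with a reaction energy of -51.9 kcal/mol in electronic energy between the separate, relaxed molecules of the two sides at ωB97X-D/6-311+G(d,p)//B3LYP-D3(BJ)/def2-SVP in the gas phase. The final level in the order gives a reaction energy of -51.4 kcal/mol in electronic energy between the separate, relaxed molecules of the two sides at ωB97X-D/def2-TZVP//B3LYP-D3(BJ)/def2-SVP in the gas phase.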